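On the left of `[CH3:5][OH:8].COc1ccc([C@@H](C)[CH:1]=[O:3])cc1>>[CH2:5]=[O:8].COc1ccc([C@@H](C)[CH2:1][OH:3])cc1` stand two molecules, and each carries its reacting atoms in a single functional group.

The step drawn here, read from left to right, is an uncatalysed transfer of two hydrogens from an alcohol to a carbonyl group.

What sits at the reacting atoms of the alcohol? `[CH3:5][OH:8]` is methanol. C5 bears three hydrogens, H5 among them, and a single bond to O8. O8 bears H8, the hydroxyl hydrogen. There is no other carbon in this molecule.

What sits at the carbonyl group? `COc1ccc([C@@H](C)[CH:1]=[O:3])cc1` is an aldehyde. C1 is joined to O3 by a double bond and bears one hydrogen. Its remaining neighbour is a stereocentre, a carbon that bears a hydrogen, a methyl group and an aromatic ring. That ring is a benzene ring with a methoxy group para to the stereocentre.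

Which bonds change? One hydrogen passes from carbon to carbon: H5-C5 breaks and H5-C1 forms. The other passes from oxygen to oxygen: O8-H8 breaks and H8-O3 forms. Two bonds therefore form and two break. In the same step, C5-O8 rises to a double bond and C1-O3 drops to a single bond.

What is new on the right? `[CH2:5]=[O:8]` is formaldehyde: C5 now bears two hydrogens and a double bond to O8. `COc1ccc([C@@H](C)[CH2:1][OH:3])cc1` is a primary alcohol: C1 now bears two hydrogens, the former H5 being one of them, and O3 is a hydroxyl oxygen bearing the former H8. The stereocentre, its methyl group, the ring and the methoxy group are drawn alike on both sides.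

Electronic energies in the gas phase, barriers from the separated molecules; both levels on geometries from B3LYP-D3(BJ)/def2-SVP.

22.0 kcal/mol at B3LYP-D3(BJ)/def2-SVP, 26.5 kcal/mol at B3LYP-D3(BJ)/def2-TZVP: this step's barrier moves by +4.5 kcal/mol between the two.

Eight of ten of the 51 steps of its class computed alike show a move between +4.7 kcal/mol and +6.1 kcal/mol, with a median of +5.4 kcal/mol: this step lies under the lower end of that span.

For a next step of this class computed alike: add the class's median to the barrier at B3LYP-D3(BJ)/def2-SVP and allow for 0.7 kcal/mol: in eight of ten or more of these steps the sum lay that near the barrier at B3LYP-D3(BJ)/def2-TZVP.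

This step's own sum, 27.4 kcal/mol, misses its barrier at B3LYP-D3(BJ)/def2-TZVP by 0.9 kcal/mol: more than the allowance; with nothing added the two barriers lie 4.5 kcal/mol apart; this step is one of the 51 steps counted.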